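`C[S@@:8](=[O:6])[C:7]1(c2c(F)c(F)c(F)c(F)c2F)CC[CH2:4]1>>C[S:8][OH:6].Fc1c(F)c(F)c([C:7]2=[CH:4]CC2)c(F)c1F`

`C[S@@:8](=[O:6])[C:7]1(c2ccco2)CC[CH2:4]1>>C[S:8][OH:6].c1coc([C:7]2=[CH:4]CC2)c1`

The two reactions drawn here belong to one class: read from left to right, each is a sulfoxide syn elimination.

The single change between the two structures is the group on C7. The pentafluorophenyl member carries a benzene ring with fluorine on all five of its free carbons, and the 2-furyl member carries a five-membered ring of four carbons and one oxygen, joined to C7 through the carbon beside that ring oxygen. Each reactant is a sulfoxide built on a four-membered carbon ring. The sulfur S8 carries a methyl group and the oxygen O6, and its third bond runs to the ring carbon C7, which bears no hydrogen. C4 is a ring methylene bonded directly to C7, and H4 is one of its two hydrogens. In both reactions O6 takes up H4: H4-O6 forms, H4-C4 breaks and C7-S8 breaks. C4-C7 rises to a double bond, and O6-S8 drops to a single bond. The varied group therefore stands on an atom that loses a bond, and it neither makes nor breaks a bond of its own. Both reactions give methanesulfenic acid, in which S8 holds the methyl group and O6, and O6 holds the former H4. The other product is a cyclobutene with its ring double bond between C4 and C7, bearing the pentafluorophenyl group or the 2-furyl group on C7.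

A barrier means, for both members, the height above the reactant at its lowest located minimum; gaps of 1.0 kcal/mol or less are left uncalled; all barriers here come from one level, B3LYP-D3(BJ)/def2-SVP, in the gas phase; one set of geometries, from B3LYP-D3(BJ)/def2-SVP, serves both kinds of energy, and the harmonic frequencies come from there too; a free energy here means 298.15 K and an ideal gas at 1 atm for every molecule.

In electronic energy the barrier is 23.5 kcal/mol for the pentafluorophenyl member and 24.4 kcal/mol for the 2-furyl member, a gap of 0.9 kcal/mol: too close to call.

For the pentafluorophenyl member the barrier in free energy is 18.3 kcal/mol, for the 2-furyl member it is 19.9 kcal/mol: the two lie 1.6 kcal/mol apart, and the pentafluorophenyl member has the lower barrier.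

Between electronic energy and free energy the two barriers move by -5.2 kcal/mol (the pentafluorophenyl member) and -4.5 kcal/mol (the 2-furyl member); the gap, the 2-furyl member's barrier less the pentafluorophenyl member's, goes from +0.9 kcal/mol to +1.6 kcal/mol: a move of 0.7 kcal/mol.

Taking the counted pairs of the class together, 71 pairs of 85 reactions, the same change of the kind of energy moves a barrier by 4.3 kcal/mol in the median and a pair's gap by 0.6 kcal/mol, sizes without sign; eight of ten gaps move by 1.4 kcal/mol or less; the order that is called in electronic energy, in 41 pairs, stands in free energy in 33, is turned round in none and is too close to call in 8; this pair is among those counted.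

When a further pair of the class is taken up, the gap in electronic energy stands for the gap in free energy, give or take 1.4 kcal/mol in eight cases of ten; against a gap's 0.6 kcal/mol, a barrier's own median move is 4.3 kcal/mol: twice as much or more; how true the harmonic treatment is lies outside these numbers.

Here the gap moves by 0.7 kcal/mol, which is within the allowance of 1.4 kcal/mol; too close to call in electronic energy, the pair's order is called in free energy: the pentafluorophenyl member has the lower barrier.

How often such an estimate holds was counted on some computed cases of the class; for further cases it may hold less often.

Outside that comparison, on the same geometries, the more reliable ωB97M-V/def2-TZVP gives electronic barriers of 38.0 kcal/mol for the pentafluorophenyl member and 40.0 kcal/mol for the 2-furyl member. By those values the pentafluorophenyl member has the lower barrier.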